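`[BH3-:3][NH3+:7].FC(F)[CH:1]=[O:9]`

What does the group on C1 do to the transfer of two hydrogens from `[BH3-:3][NH3+:7]` to an aldehyde, when difluoromethyl stands there in one member and 3-fluorophenyl in the other? As drawn, C1 is the carbonyl carbon, double-bonded to O9. In the difluoromethyl member, `[O:9]=[CH:1]C(F)F`, C1 is joined to a carbon bearing two fluorines. In the 3-fluorophenyl member, `[O:9]=[CH:1]c1cccc(F)c1`, C1 is joined to a benzene ring with one fluorine in the meta position. Across the step, H3-C1 and H7-O9 form, B3-H3 and H7-N7 break, and C1-O9 drops to a single bond. C1 gains the new bond to the former H3, and the varied group sits directly on C1.

The forecaster expected the ring to conjugate with the carbonyl and to give up part of that conjugation as C1 turned tetrahedral. The forecaster thought the meta fluorine would sharpen C1 only inductively. The forecaster reasoned that the difluoromethyl group would have no conjugation to lose and that its two fluorines would make C1 markedly more electrophilic. The forecaster concluded that the difluoromethyl member would have the lower barrier, and that the gap would be moderate but clear.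

Barriers are counted from the separated molecules; unless something else is named they are given in electronic energy, in the gas phase, at ωB97M-V/def2-TZVP//B3LYP-D3(BJ)/def2-SVP. As to the direction of the effect, the blind forecast that the difluoromethyl member would have the lower barrier holds: the barrier in electronic energy above the separated molecules at ωB97M-V/def2-TZVP//B3LYP-D3(BJ)/def2-SVP in the gas phase for the difluoromethyl member, -1.1 kcal/mol, is lower than that for the 3-fluorophenyl member, 6.1 kcal/mol. With the 3-fluorophenyl group replaced by the difluoromethyl group on C1, the barrier in electronic energy above the separated molecules at ωB97M-V/def2-TZVP//B3LYP-D3(BJ)/def2-SVP in the gas phase of the difluoromethyl member lies 7.2 kcal/mol below that of the 3-fluorophenyl member. The blind forecast of 3.5 kcal/mol for the gap by which the difluoromethyl member would lie below the other, both barriers taken in electronic energy above the separated molecules at ωB97M-V/def2-TZVP//B3LYP-D3(BJ)/def2-SVP in the gas phase, came out 3.7 kcal/mol too small.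

For the transition states, the charges are IAO charges and the bond orders are of Wiberg's kind, in the IAO basis, at B3LYP-D3(BJ)/def2-SVP. The transition state is early in both members. The optimised structure of the difluoromethyl member has lengths of 1.47 Å for H7-O9 and 1.43 Å for H3-C1 and 1.10 Å for H7-N7 and 1.35 Å for B3-H3 at the transition state of the difluoromethyl member. That of the 3-fluorophenyl member has lengths of 1.33 Å for H7-O9 and 1.41 Å for H3-C1 and 1.17 Å for H7-N7 and 1.37 Å for B3-H3 at the transition state of the 3-fluorophenyl member.

The group stands on C1. The next bonds to ask about are H3-C1 and B3-H3. The two members are about the same in the H3-C1 distance, the B3-H3 distance, the charge on H7, the charge on N7, the charge on B3, the charge on H3, the charge on C1 and the charge on O9, all at the transition state. Within each member, at the transition state of the difluoromethyl member, B3-H3 and H3-C1 are about equally far along, and at the transition state of the 3-fluorophenyl member, B3-H3 and H3-C1 are about equally far along.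

H7 travels between N7 and O9, and its two bonds come next. H7-O9 at the transition state of the difluoromethyl member, 1.47 Å, is longer than that bond at the transition state of the 3-fluorophenyl member, 1.33 Å, and H7-N7 at the transition state of the 3-fluorophenyl member, 1.17 Å, is longer than that bond at the transition state of the difluoromethyl member, 1.10 Å. H7-O9 and H7-N7 are about equally far along at the transition state of the difluoromethyl member, and H7-O9 and H7-N7 are about equally far along at the transition state of the 3-fluorophenyl member.

Setting the two hydrogens against each other, at the transition state of the difluoromethyl member, H7-O9 is less advanced than B3-H3, and at the transition state of the difluoromethyl member, B3-H3 is further along than H7-N7. The other structure gives the same comparison: B3-H3 is further along than H7-O9 at the transition state of the 3-fluorophenyl member, and B3-H3 is further along than H7-N7 at the transition state of the 3-fluorophenyl member.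

The step ends at the separate products: the reaction energy in electronic energy between the separate, relaxed molecules of the two sides at ωB97M-V/def2-TZVP//B3LYP-D3(BJ)/def2-SVP in the gas phase for the 3-fluorophenyl member, -21.3 kcal/mol, is higher than that for the difluoromethyl member, -31.9 kcal/mol. The two barriers have a second reading in the calculation: the barrier in electronic energy above the separated molecules at B3LYP-D3(BJ)/def2-SVP in the gas phase for the difluoromethyl member, -8.2 kcal/mol, is lower than that for the 3-fluorophenyl member, 0.8 kcal/mol.

Does the barrier go along with the H7-O9 distance at the transition state in this pair?

In this pair the lower barrier in electronic energy above the separated molecules at ωB97M-V/def2-TZVP//B3LYP-D3(BJ)/def2-SVP in the gas phase goes with the longer H7-O9 distance at the transition state.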